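`C[C:8](=[O:4])/[CH:2]=[CH:3]\[O:1][CH:5]=O>>C/[C:8]([O:4][CH:5]=O)=[CH:2]/[CH:3]=[O:1]`

`C[C:8](=[O:4])/[CH:2]=[CH:3]\[O:1][C:5](=O)C(F)(F)F>>C/[C:8]([O:4][C:5](=O)C(F)(F)F)=[CH:2]/[CH:3]=[O:1]`

Read from left to right, both reactions drawn here are of one class: each is a 1,5-shift of an acyl group between the two oxygens of an enol ester of a 1,3-dicarbonyl compound.

What stays the same in both reactions is the chain that carries the shift: a methyl group on C8, a carbonyl bond from C8 to O4, then C2 and C3 joined by a double bond, and O1 on C3. O1 bears the acyl carbon C5, which has its own carbonyl oxygen, and this makes each reactant an enol ester. In both the hydrogen member and the trifluoromethyl member, the new bond O4-C5 forms and O1-C5 breaks, so that C5 passes from one oxygen to the other. The bonds of the chain change their drawn orders in the same reaction: C8-C2 rises to a double bond, C3-O1 rises to a double bond, O4-C8 drops to a single bond, and C2-C3 drops to a single bond. The one group that is changed stands on C5, the atom that gains one bond and loses another: in the hydrogen member C5 carries a hydrogen atom, in the trifluoromethyl member a trifluoromethyl group. Each product is again an enol ester, with the acyl group now on O4 and with C3 an aldehyde carbon, O1 its oxygen.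

The numbers compared are electronic energies in the gas phase; the two barriers have one kind of zero: the reactant at its lowest located minimum; two barriers that lie 1.0 kcal/mol or less apart count as too close to call; the geometries come from B3LYP-D3(BJ)/def2-SVP for both levels. At B3LYP-D3(BJ)/def2-SVP the barrier is 14.5 kcal/mol for the hydrogen member and 11.1 kcal/mol for the trifluoromethyl member: the trifluoromethyl member has the lower one, by 3.4 kcal/mol. The hydrogen member's barrier stands at 14.5 kcal/mol and the trifluoromethyl member's at 11.8 kcal/mol at B3LYP-D3(BJ)/def2-TZVP; the gap is 2.7 kcal/mol, and the lower barrier is the trifluoromethyl member's. The hydrogen member's barrier moves by 0.0 kcal/mol from B3LYP-D3(BJ)/def2-SVP to B3LYP-D3(BJ)/def2-TZVP, the trifluoromethyl member's by +0.7 kcal/mol: the gap (the trifluoromethyl member's barrier less the hydrogen member's) goes from -3.4 kcal/mol to -2.7 kcal/mol and so moves by 0.7 kcal/mol. With 311 pairs of 235 reactions of this class counted, a single barrier moves by a median of 0.3 kcal/mol, the gap of a pair by a median of 0.3 kcal/mol, signs left aside; eight of ten gaps keep within 0.7 kcal/mol; where the gap is called at B3LYP-D3(BJ)/def2-SVP, in 175 pairs, the order holds at B3LYP-D3(BJ)/def2-TZVP in 144, turns in none and is too close to call in 31; this pair is one of those counted. With a further pair of the class in view, the gap at B3LYP-D3(BJ)/def2-SVP carries over to B3LYP-D3(BJ)/def2-TZVP as it is, within 0.7 kcal/mol in eight cases of ten; against a gap's 0.3 kcal/mol, a barrier's own median move is 0.3 kcal/mol: no more; the 0.7 kcal/mol comes from the spread of the gaps' moves and holds nothing of the error of either level. This pair's gap moves by 0.7 kcal/mol, within the 0.7 kcal/mol that eight of ten keep; the pair's order holds: the trifluoromethyl member has the lower barrier at B3LYP-D3(BJ)/def2-SVP and at B3LYP-D3(BJ)/def2-TZVP.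

How often such an estimate holds was counted on some computed cases of the class; for further cases it may hold less often.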